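`C/[CH:7]=[CH:4]/[N:5]=[C:1]=O`

Note to self, straight from the drawing: a methyl group and a hydrogen sit on C7, C4 carries a hydrogen and N5, N5 has no hydrogen of its own, and C1 bears the oxygen of the isocyanate group, all in `C/[CH:7]=[CH:4]/[N:5]=[C:1]=O>>C[C@H:7]1[N:5]2[C:1](=O)[C@@H:4]21`.

In this step, as in every member of its class, a carbon-carbon bond forms, a carbon-nitrogen bond forms, a carbon-carbon double bond becomes a single bond and a carbon-nitrogen double bond becomes a single bond; the members are steps that start from one molecule, all from a public data set and recomputed here. For the class it counts which bonds change and which of them share an atom, nothing else in the molecule; no member has more than 9 non-hydrogen atoms.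

The reactant is an open chain with C7 double-bonded to C4 and N5 double-bonded to C1, and the carbon-carbon double bond is drawn trans. Two bonds form. C4-C1 forms between the alkene carbon on nitrogen and the isocyanate carbon. C7-N5 forms between the alkene carbon with the methyl group and the nitrogen. C4-C7 drops to a single bond, and N5-C1 drops to a single bond.

The product holds two three-membered rings that share one edge. One ring is made of N5, C4 and C7, the other of N5, C1 and C4. N5 now bears three ring carbons, C1 is a carbonyl carbon between N5 and C4, and C4 and C7 each have a defined configuration as drawn.

The geometries come from B3LYP-D3(BJ)/def2-SVP; the barriers, electronic energies in the gas phase, count from the minimum at the reactant end of the path. The barrier of this step: 75.0 kcal/mol at B3LYP/def2-SVP; 74.6 kcal/mol at B3LYP-D3(BJ)/def2-SVP; the move, -0.4 kcal/mol. Eight of ten of the 91 steps of its class computed alike show a move between -1.6 kcal/mol and +0.5 kcal/mol, with a median of -0.4 kcal/mol: this step lies inside that span. A small median move, -0.4 kcal/mol: the allowance is what to mind; the barrier at B3LYP-D3(BJ)/def2-SVP of a next step computed alike is estimated by its barrier at B3LYP/def2-SVP with the class's median added, give or take 1.2 kcal/mol: eight of ten or more of the counted steps lay inside. Left as it stands, this step's 75.0 kcal/mol at B3LYP/def2-SVP lies 0.4 kcal/mol from its barrier at B3LYP-D3(BJ)/def2-SVP; adding the median gives 74.6 kcal/mol and leaves 0.0 kcal/mol: within the allowance. This step is one of the 91 steps counted.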